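A: Start with the groups. Here is the step as drawn: `COC(=O)[C:5]1=[C:7]([N+](=O)[O-])[C@H:6]2O[C@@H:8]1[CH:2]=[CH:1]2>>COC(=O)[C:5]#[C:7][N+](=O)[O-].o1[cH:6][cH:1][cH:2][cH:8]1`. C5 carries the ester group and C7 carries the nitro group, and these two atoms share a double bond on the left. The nitro nitrogen has a formal positive charge and one of its oxygens a formal negative charge.

B: And the atoms next to them?

A: C7 is bonded to C6, and C5 is bonded to C8. C6 and C8 each carry one hydrogen, and the ring oxygen bridges them. C1 and C2 are the two remaining ring carbons, joined by a double bond as drawn, with C1 on C6 and C2 on C8.

B: What must go, reading from left to right?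

A: C6-C7 breaks and C8-C5 breaks. C5-C7 is drawn double on the left and triple on the right, in `COC(=O)[C:5]#[C:7][N+](=O)[O-]`. The ester group stays on C5 and the nitro group stays on C7. C6, C1, C2, C8 and the oxygen remain joined in the ring of `c1ccoc1`. As drawn, from left to right, this step is a retro-Diels-Alder loss of an alkyne from a 7-oxanorbornadiene to a furan.

B: Which numbers do we read along the path?

A: The level is B3LYP-D3(BJ)/def2-SVP in the gas phase and the energies are given in electronic energy, unless something else is named; a barrier is counted from the minimum at the reactant end of the path. By bond order is meant the Wiberg bond order in the IAO basis.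

B: Which bonds do we watch?

A: Watch C6-C7 and C8-C5: at 25% of the stretch of the path in which the bonds change the electronic energy at B3LYP-D3(BJ)/def2-SVP in the gas phase is 28.9 kcal/mol above the minimum at the reactant end of the path, with C6-C7 at 1.62 Å (bond order 0.83), C8-C5 at 2.18 Å (0.50).

B: Do those two bonds change together or one after the other?

A: Along the path C6-C7 lags behind C8-C5.

B: Where does the transition state lie?

A: The transition state comes at 62% of the stretch of the path in which the bonds change, and judged by how far the bond changes have come, the transition state is late.

B: Which of C6-C7 and C8-C5 has come further at that place?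

A: At the transition state, C6-C7 is less advanced than C8-C5.

B: How high is that top?

A: The climb comes out as a 34.6 kcal/mol barrier in electronic energy above the minimum at the reactant end of the path at B3LYP-D3(BJ)/def2-SVP in the gas phase. Beside it stands a 43.4 kcal/mol barrier in electronic energy above the minimum at the reactant end of the path at ωB97M-V/def2-TZVP//B3LYP-D3(BJ)/def2-SVP in the gas phase.

B: How many stages does the path have?

A: The path has a single stage.

B: And C6-C7 and C8-C5 in the closing part of the stretch?

A: At 97% of the stretch of the path in which the bonds change the electronic energy at B3LYP-D3(BJ)/def2-SVP in the gas phase is 28.4 kcal/mol above the minimum at the reactant end of the path, with C6-C7 at 2.57 Å (bond order 0.08), C8-C5 at 2.95 Å (0.04). At 97% of that stretch the path is not yet at its end: the energy there lies 5.0 kcal/mol above the minimum at the product end of the path. The calculation gives a 23.4 kcal/mol reaction energy in electronic energy between the minima at the two ends of the path at B3LYP-D3(BJ)/def2-SVP in the gas phase.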